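What can be read off the drawings before any energy is asked for? The dipole `N#C[C:7]#[N+:1][O-:6]` carries a cyano group on C7, next to N1 and the terminal O6. The alkene partner `C[C:8]1=[CH:9]CCC1=O` is a five-membered ring ketone. Its C8 bears a methyl group and sits next to the carbonyl carbon, while C9 bears a hydrogen and a ring methylene. C7-C9 forms and O6-C8 forms, giving `C[C@]12ON=C(C#N)[C@H]1CCC2=O`, and the reacting atoms close a ring of five atoms at the transition state.

How high should the climb be? The forecaster reasoned that the cyano group would make the dipole a good partner for the enone. It thought that the trisubstituted alkene, the quaternary centre arising at C8 and the lost conjugation with the carbonyl should push the barrier above that of a plain alkene. For the reaction energy, the forecaster argued that two pi bonds would be traded for two sigma bonds, and it expected the fused ring and the lost conjugation to take something back.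

A number needs its convention stated beforehand: the level is ωB97M-V/def2-TZVP//B3LYP-D3(BJ)/def2-SVP in the gas phase and the energies are given in electronic energy, unless something else is named; a barrier is counted from the separated molecules. For the saddle point the calculation finds a barrier of 13.7 kcal/mol in electronic energy above the separated molecules at ωB97M-V/def2-TZVP//B3LYP-D3(BJ)/def2-SVP in the gas phase. The blind forecast of 14.0 kcal/mol for the barrier in electronic energy above the separated molecules at ωB97M-V/def2-TZVP//B3LYP-D3(BJ)/def2-SVP in the gas phase was 0.3 kcal/mol too high, which counts as a hit. On the energy of the whole step: the blind forecast of -40.0 kcal/mol for the reaction energy in electronic energy between the separate, relaxed molecules of the two sides at ωB97M-V/def2-TZVP//B3LYP-D3(BJ)/def2-SVP in the gas phase was 6.8 kcal/mol too high.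

What does the same saddle point cost in the other kinds of energy? With vibrations counted at their lowest level, going from electronic energy to electronic energy with zero-point energy at B3LYP-D3(BJ)/def2-SVP in the gas phase moves the barrier, counted from the separated molecules, by 0.1 kcal/mol, which counts as about the same. One kind further on, going from electronic energy to enthalpy at B3LYP-D3(BJ)/def2-SVP in the gas phase moves the barrier, counted from the separated molecules, by 0.3 kcal/mol, which counts as about the same. Next comes the free energy, where the computed value is a barrier of 24.9 kcal/mol in free energy (harmonic, 1 atm) above the separated molecules at ωB97M-V/def2-TZVP//B3LYP-D3(BJ)/def2-SVP in the gas phase.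

How are the softest vibrations handled? In the treatment after Grimme, each vibration's entropy lies between that of a harmonic oscillator and that of a free rotor, closer to the rotor the softer the vibration is, while zero-point energy and enthalpy stay harmonic. Treated in that manner, the step has a barrier of 25.4 kcal/mol in free energy (low modes after Grimme, 1 atm) above the separated molecules at ωB97M-V/def2-TZVP//B3LYP-D3(BJ)/def2-SVP in the gas phase. Which standard state is meant remains to be asked, and with the other one the result is a barrier of 23.5 kcal/mol in free energy (low modes after Grimme, 1 M) above the separated molecules at ωB97M-V/def2-TZVP//B3LYP-D3(BJ)/def2-SVP in the gas phase.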